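How far off was a forecast of this amine attack, made from the structures alone, for the barrier and for the two changing bonds?

Let us begin with what the forecaster could see. It had this drawing: `[Cl:3][c:9]1c(c(nn1-c1ccccc1)C)-c1nc(nc2c1c(C)nn2-c1ccc(cc1)C)N.[NH:1]1CCCC1>>c1(N)nc(c2c(C)nn(c2n1)-c1ccc(cc1)C)-c1[c:9]([NH+:1]2CCCC2)n(-c2ccccc2)nc1C.[Cl-:3]`. It was also told which bonds change: C9-N1 forms and C9-Cl3 breaks. It knew the level and the medium, and it saw no number of the calculation.

What happens here is an attack of a neutral amine on a heteroaryl carbon that bears chlorine.

In the drawn product N1 bears its hydrogen and a formal positive charge, and chloride stands apart as an anion.

Now follow the forecaster's reasoning. The forecaster reasoned that charge would separate in this step, since no base stood by to take the proton from N1. It argued that this charge in the gas phase would be the main source of the cost. The forecaster thought that only the attraction within the ion pair and a weak contact from the hydrogen on N1 to the chlorine could offset it. It judged C9 to be moderately activated by the electron-poor fused unit on the neighbouring ring carbon. The forecaster argued that a five-membered azole ring should be electron rich, and that twisted neighbouring groups should hinder approach to C9. The forecaster concluded that C9 would be a poor electrophile with a late, tight transition state. It expected a tight contact from N1 to C9 at the transition state, with C9-Cl3 clearly stretched. The forecaster concluded that attraction between the molecules would only partly repay the cost of separating charge.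

Now we can turn to the calculation.

The coordinates and energies were produced by OrbMol v2, a neural network potential.

Counting starts at the isolated molecules, with gas-phase electronic energy.

We can start with the height of the step, which has a barrier of 21.9 kcal/mol. The path was traced from one starting conformer.

The blind guess of 37.0 kcal/mol for the barrier ended up 15.1 kcal/mol too high.

Next comes the geometry. Wiberg bond orders and charges were taken from GFN2-xTB. The two changing bonds carry a C9-N1 bond order of 0.43 in the transition state and a C9-Cl3 bond order of 0.89.

How long are those bonds? For the forming bond the computation gives C9-N1 of length 1.45 Å at the path's product end and C9-N1 at 1.86 Å at the transition state.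

The guess of 1.70 Å for C9-N1 lay 0.16 Å too short.

For the breaking bond the optimised structures show a C9-Cl3 distance of 1.70 Å in the path's first minimum and C9-Cl3 at 1.81 Å in the transition structure.

The forecast of 2.30 Å for C9-Cl3 lay 0.49 Å too long. The potential was built to copy ωB97M-V with def2-TZVPD. To match DFT on steps of this kind, the energy of the saddle point was lowered by three tenths of a kcal/mol.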